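In `CC[C:2]#[C:8][CH2:3][O:1][S@@:4](C)=O>>CC[C:2](=[C:8]=[CH2:3])[S@:4](C)(=O)=[O:1]`, C2-S4 has to be made and C3-O1 has to be broken. The step drawn here, read from left to right, is a [2,3] rearrangement of a propargyl sulfinate to an allenyl sulfone. The left side is a sulfinate ester: S4 carries a methyl group and a doubly bonded oxygen, and O1 links S4 to the methylene carbon C3. C3 is attached to C8, and C8 is triple-bonded to C2, which bears an ethyl group. The right side is a sulfone with an allene chain. In that chain, C8-C3 rises to a double bond, and C2-C8 is a double bond in place of the triple bond. C3 is now the terminal methylene of the allene, and C2 carries the ethyl group and S4. O1-S4 rises to a double bond, and S4 in the sulfone bears two doubly bonded oxygens, one of them O1. One set of geometries, optimised at B3LYP-D3(BJ)/def2-SVP, serves both levels; reaction energies are differences between the reactant and the product, each at its lowest located minimum; the comparison is of electronic energies in the gas phase. This step's reaction energy is -8.4 kcal/mol at M06-2X/def2-TZVP and -11.3 kcal/mol at ωB97M-V/def2-TZVP: a shift of -2.9 kcal/mol. Within the class, over 78 counted steps, the median shift is -3.1 kcal/mol, with eight of ten between -3.6 kcal/mol and -2.5 kcal/mol; among those counted, this step lies inside that span. With a further step of this class in hand, the estimate of the reaction energy at ωB97M-V/def2-TZVP is the value at M06-2X/def2-TZVP less 3.1 kcal/mol, with a margin of 0.6 kcal/mol (how far that span reaches from its median); the margin tells how well the one level can stand in for the other in this class, not how accurate either is. This step by the rule: -8.4 kcal/mol less 3.1 kcal/mol comes to -11.5 kcal/mol, where ωB97M-V/def2-TZVP gives -11.3 kcal/mol, a gap of 0.2 kcal/mol, inside the margin.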